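Start with what you can read straight off the drawings. In `C[CH:6]=[C:4]=O` the carbon C6 carries a methyl group and a hydrogen and is double-bonded to C4, and C4 also bears the ketene oxygen through a double bond. In `[O:3]=[CH:8]CF` the aldehyde carbon C8 carries a hydrogen and a fluoromethyl group and is double-bonded to O3. Now look at the product, `C[C@@H:6]1[C:4](=O)[O:3][C@H:8]1CF`. It has a four-membered ring of C6, C4, O3 and C8, with the methyl group on C6, the fluoromethyl group on C8 and a carbonyl oxygen on C4. Count the ring atoms by their origin: two carbons from the ketene, one carbon and one oxygen from the aldehyde. Which bonds must change to get there? C6-C8 and C4-O3 are the new bonds, and each joins atoms that sit in different molecules as drawn. C6-C4 drops to a single bond, and C8-O3 drops to a single bond as well.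

What would you predict from these structures alone? The forecaster reasoned that O3 would attack C4, the strongly electrophilic centre of the ketene. It reasoned that C6 and C8 would both be electron-poor in the reactants, but it was mistaken about C6, which in the ketene is already electron-rich and nucleophilic. On that mistaken premise, the forecaster thought that C6 would turn nucleophilic only after O3 had pushed electron density into the ketene. So C4-O3 should develop first, and C6-C8 should form only as the ring pinches shut. That separation should give a path in two stages. The forecaster judged that the transition state would be central. The forecaster also expected bending the linear ketene to add to the barrier of this uncatalysed reaction.

Now turn to the calculation. Unless something else is named, an energy here is an electronic energy at B3LYP-D3(BJ)/def2-SVP in the gas phase, and a barrier is counted from the complex of the two partners. The charges are IAO charges and the bond orders are of Wiberg's kind, in the IAO basis.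

How high is the top of the path? The transition state comes with a barrier of 24.9 kcal/mol in electronic energy above the complex of the two partners at B3LYP-D3(BJ)/def2-SVP in the gas phase. Beside it the calculation gives a barrier of 25.7 kcal/mol in electronic energy above the complex of the two partners at ωB97M-V/def2-TZVP//B3LYP-D3(BJ)/def2-SVP in the gas phase. For the height itself, the blind forecast of 33.0 kcal/mol for the barrier in electronic energy above the complex of the two partners at B3LYP-D3(BJ)/def2-SVP in the gas phase was 8.1 kcal/mol too high.

Where on the path does this saddle point lie? The transition state lies at 36% of the stretch of the path in which the bonds change. The blind forecast that the transition state would be central does not hold: judged by how far the bond changes have come, the transition state is early.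

What do the two new bonds look like at the saddle point? C6-C8 and C4-O3 are about equally far along at the transition state. And where does each of them reach the midpoint of its change? C6-C8 is half changed at 45% of the stretch of the path in which the bonds change, and C4-O3 is half changed at 46% of that stretch. The blind forecast that C4-O3 would change before C6-C8 along the path stays open: the calculation does not settle it. What about the shape of the whole path? The forecast that the path would run in two stages does not hold: the path has a single stage.

Now look beyond the saddle point. You have two distances to watch, a bond order for each, and the energy beside them. At 52% of the stretch of the path in which the bonds change the electronic energy at B3LYP-D3(BJ)/def2-SVP in the gas phase is 18.9 kcal/mol above the complex of the two partners, with C6-C8 at 2.05 Å (bond order 0.60), C4-O3 at 1.68 Å (0.62). Then go on to the end of the stretch, where the atoms stand close to the four-membered ring of the drawn product, and read the same two bonds once more. At 98% of that stretch the energy is -14.3 kcal/mol, with C6-C8 at 1.58 Å (bond order 0.94), C4-O3 at 1.39 Å (0.97).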